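`O=[C:6]([N:1]=[N+:8]=[N-:9])[CH2:4]C1OCCO1>>[N:9]#[N:8].O=[C:6]=[N:1][CH2:4]C1OCCO1`

`O=[C:6]([N:1]=[N+:8]=[N-:9])[CH2:4]Oc1ccccc1>>[N:9]#[N:8].O=[C:6]=[N:1][CH2:4]Oc1ccccc1`

The two reactions shown share their class: either one, taken from left to right as drawn, is a Curtius rearrangement.

The single change between the two structures is the group on C4: the 1,3-dioxolan-2-yl member carries there a ring attached through the carbon that lies between the ring's two oxygen atoms, and the phenoxy member carries a benzene ring attached through an oxygen atom. The first of these rings has five atoms, two of them oxygen. The left-hand side of each reaction holds one molecule, in which C6 bears the carbonyl oxygen and is bonded to C4 and to N1, N1 is bonded to N8, and N8 to N9. The right-hand side holds two molecules: dinitrogen, made up of N8 and N9, and an isocyanate containing C4, N1 and C6. In both members C4-N1 is the new bond, while C4-C6 and N1-N8 are lost. C6-N1 rises to a double bond, and N8-N9, drawn double on the left, is drawn triple on the right. The changed group stands directly on C4, an atom whose bonds change: on the left-hand side C4 links it to C6, on the right-hand side to N1.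

Only the kind of energy changes; level and medium stay B3LYP-D3(BJ)/def2-SVP and the gas phase; structures are not part of the comparison: reactants and products are those of B3LYP-D3(BJ)/def2-SVP, and so are the harmonic frequencies; a difference of 1.0 kcal/mol or less is too close to call; above that, the lower reaction energy is the more negative or less positive one; either member's reaction energy is a difference between the separate, relaxed molecules of the two sides: right-hand side less left-hand side; a molecule's zero-point-corrected energy takes in, beside the electronic energy, the energy that its harmonic vibrations keep at absolute zero.

The 1,3-dioxolan-2-yl member's reaction energy in electronic energy amounts to -45.8 kcal/mol, the phenoxy member's to -47.9 kcal/mol: the phenoxy member is lower in reaction energy by 2.1 kcal/mol.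

For the reaction energy in the zero-point-corrected energy the calculation returns -48.1 kcal/mol for the 1,3-dioxolan-2-yl member and -50.2 kcal/mol for the phenoxy member; the two differ by 2.1 kcal/mol, with the phenoxy member the lower.

Subtracting the 1,3-dioxolan-2-yl member's reaction energy from the phenoxy member's gives the energy of a formal exchange: the phenoxy member's reaction forwards, the 1,3-dioxolan-2-yl member's backwards.

Between electronic energy and the zero-point-corrected energy the shifts in reaction energy are -2.3 kcal/mol for the 1,3-dioxolan-2-yl member, -2.3 kcal/mol for the phenoxy member; the difference is -2.1 kcal/mol both times: unchanged to the tenth.

For this class the count runs over 297 pairs, which draw on 203 reactions: the median shift of a reaction energy is 2.6 kcal/mol in size, the median change of a difference 0.1 kcal/mol; eight in ten differences change by 0.2 kcal/mol or less; a lower member can be named in electronic energy in 148 pairs: in the zero-point-corrected energy the same member is lower in 138, the other in none, and the call is too close in 10; this pair was itself counted.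

For one more pair from the class, no correction is applied: the difference in electronic energy is taken over in the zero-point-corrected energy, and eight times out of ten that misses by 0.2 kcal/mol or less; the ranking is kept in 138 of 148 ranked pairs; the 0.1 kcal/mol of a difference compares with 2.6 kcal/mol for a reaction energy on its own: at least double; what is measured is the change of the kind of energy, not the error of the harmonic treatment.

In this pair the difference is the same to the tenth at both settings, within the rule's 0.2 kcal/mol; the ranking is the same both times: the phenoxy member lies lower in electronic energy and in the zero-point-corrected energy.

How often such an estimate holds was counted on some computed cases of the class; for further cases it may hold less often.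

B3LYP-D3(BJ)/def2-SVP puts the electronic reaction energies too high: on the same geometries ωB97M-V/def2-TZVP gives -55.1 kcal/mol for the 1,3-dioxolan-2-yl member and -57.0 kcal/mol for the phenoxy member.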